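I start with what is drawn. The chloro reaction is `Cl[c:9]1o[cH:3][cH:7][cH:5]1.CC(=O)OC[CH:4]=[O:6]>>CC(=O)OC[C@H:4]1[C@H:3]2O[C@:9](Cl)([CH:5]=[CH:7]2)[O:6]1`. The ring partner is `Cl[c:9]1o[cH:3][cH:7][cH:5]1` and the aldehyde is `CC(=O)OC[CH:4]=[O:6]`. Chlorine sits directly on C9. The ring oxygen stands between C9 and C3. An acetoxymethyl group sits on C4, the aldehyde carbon, and O6 is the aldehyde oxygen. Two bonds form: C3-C4 and C9-O6. C4-O6 drops to a single bond. C7-C5 rises to a double bond, while C3-C7 and C5-C9 drop to single bonds. The methoxy member `CO[c:9]1o[cH:3][cH:7][cH:5]1` carries a methoxy group on that same carbon, and the aldehyde stays as it was. The one change stands on an atom that gains a bond.

The forecaster reasoned that C3 would attack the carbonyl carbon C4. It expected positive charge to build on C9. The forecaster reasoned that the methoxy group would be a strong pi-donor on C9 and would stabilize that charge very effectively. It judged the chloro group a much weaker pi-donor that would help far less. It expected the methoxy member to have the lower barrier. It guessed a size for the gap as well.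

Now the energies: what follows is electronic energy at ωB97M-V/def2-TZVP on geometries from B3LYP-D3(BJ)/def2-SVP in the gas phase, with each barrier counted from the separated molecules, wherever nothing else is named. Each member's transition state is the exo one; the endo paths are not compared here. On the order of the two members, the blind forecast that the methoxy member would have the lower barrier holds: the barrier in electronic energy above the separated molecules at ωB97M-V/def2-TZVP//B3LYP-D3(BJ)/def2-SVP in the gas phase for the chloro member, 22.2 kcal/mol, is higher than that for the methoxy member, 13.5 kcal/mol. The blind forecast of 5.0 kcal/mol for the gap by which the methoxy member would lie below the other, both barriers taken in electronic energy above the separated molecules at ωB97M-V/def2-TZVP//B3LYP-D3(BJ)/def2-SVP in the gas phase, came out 3.7 kcal/mol too small. Side by side, the barrier in electronic energy above the separated molecules at ωB97M-V/def2-TZVP//B3LYP-D3(BJ)/def2-SVP in the gas phase of the chloro member lies 8.7 kcal/mol above that of the methoxy member.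

Next I go to each transition state. Bond orders are Wiberg bond orders in the IAO basis and charges are IAO charges, at B3LYP-D3(BJ)/def2-SVP. The group stands on C9. The bond to ask about now is C9-O6. The share of its change in bond order that C9-O6 has made at the transition state of the chloro member, 36%, is larger than that at the transition state of the methoxy member, 27%. I turn to the two forming bonds within each member. At the transition state of the methoxy member, C9-O6 is less advanced than C3-C4, and C3-C4 is further along than C9-O6 at the transition state of the chloro member. At the other end of the ring I check C3-C4 and its two carbons, and the two members are about the same in the share of its change in bond order that C3-C4 has made, the charge on C3 and the charge on C4, all at the transition state. As for the place on the path, the transition state is central in both members.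

Where does the step end? The reaction energy in electronic energy between the separate, relaxed molecules of the two sides at ωB97M-V/def2-TZVP//B3LYP-D3(BJ)/def2-SVP in the gas phase for the chloro member, -3.4 kcal/mol, is higher than that for the methoxy member, -7.9 kcal/mol. How does the barrier pair look on the geometry's own level? The barrier in electronic energy above the separated molecules at B3LYP-D3(BJ)/def2-SVP in the gas phase for the chloro member, 20.2 kcal/mol, is higher than that for the methoxy member, 10.8 kcal/mol.

I go back to the two atoms of the bond that differs. The charge on C9 at the transition state of the chloro member, 0.27 e, is more negative than that at the transition state of the methoxy member, 0.48 e. The charge on O6 at the transition state of the chloro member, -0.50 e, is more positive than that at the transition state of the methoxy member, -0.57 e.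

Does the charge on O6 at the transition state go along with the barrier here?

In this pair the lower barrier in electronic energy above the separated molecules at ωB97M-V/def2-TZVP//B3LYP-D3(BJ)/def2-SVP in the gas phase goes with the more negative charge on O6 at the transition state.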